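`c1coc(N=[C:3]=[N:4]c2ccco2)c1.[O:5]=[CH:6][OH:8]`

The bonds that have to be made are N4-H8 and C3-O5, and the bond that has to be broken is O8-H8, in the reaction `c1coc(N=[C:3]=[N:4]c2ccco2)c1.[O:5]=[CH:6][OH:8]>>c1coc(/N=[C:3](/[NH:4]c2ccco2)[O:5][CH:6]=[O:8])c1`. The step drawn here, read from left to right, is an addition of a carboxylic acid to a carbodiimide over a ring of six, giving the O-acylisourea. On the left stands the carbodiimide `[C:3](=Nc1ccco1)=[N:4]c1ccco1`, in which the carbon C3 is joined by two double bonds to two nitrogens. One of these nitrogens is N4, and the other carries no label. Each nitrogen bears a furan ring, a five-membered ring with one oxygen, attached through a ring carbon next to that oxygen. The partner is formic acid, `[O:5]=[CH:6][OH:8]`, in which C6 carries one hydrogen, the carbonyl oxygen O5 and the hydroxyl oxygen O8, while O8 carries H8. No atom on the left carries a formal charge. On the right stands one molecule, the O-acylisourea `[O:8]=[CH:6][O:5]/[C:3](=N\c1ccco1)[NH:4]c1ccco1`. H8 passes from O8 to N4, and N4-C3 drops to a single bond. N4 in the product bears the former H8, C3 and a furan ring. C3 is bound to O5 and N4 by single bonds and to the unlabelled nitrogen by a double bond, and that nitrogen bears the second furan ring. O5 now bridges C3 and C6, and O5-C6 drops to a single bond. C6-O8 rises to a double bond, which makes O8, the hydroxyl oxygen of the acid, the carbonyl oxygen of the formyl group on O5. By reaction energy is meant the difference between the separate, relaxed molecules of the two sides; all energies are electronic energies in the gas phase; the geometries come from B3LYP-D3(BJ)/def2-SVP and stay the same at both levels. This step's reaction energy reads -15.5 kcal/mol at M06-2X/def2-TZVP and -16.0 kcal/mol at ωB97M-V/def2-TZVP; that is a shift of -0.5 kcal/mol. Over 71 counted steps of this class, the median shift is -1.1 kcal/mol, with eight of ten between -1.4 kcal/mol and -0.8 kcal/mol; this step, one of those counted, lies over that span. For a further step in this class, take 1.1 kcal/mol off its reaction energy at M06-2X/def2-TZVP to estimate the one at ωB97M-V/def2-TZVP; 0.3 kcal/mol is the margin, that span's farthest reach from its median; it is the shift's spread that the margin measures: how near either level comes to the true value is another matter. Worked on this step, -15.5 kcal/mol less 1.1 kcal/mol makes -16.6 kcal/mol; at ωB97M-V/def2-TZVP the calculation gives -16.0 kcal/mol, 0.6 kcal/mol away, outside the margin; taken over unchanged, the value at M06-2X/def2-TZVP would lie 0.5 kcal/mol from the one at ωB97M-V/def2-TZVP: closer than the rule's estimate.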